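Notes on this step, straight from the drawing: `n1cccn1-c1cccc(c1)-c1c[nH]c(=O)c([c:6]1)OC[CH:8]=[CH2:7]>>[C@H:8]1([c:6]2c(OC1)c(=O)[nH]cc2-c1cccc(-n2cccn2)c1)[CH2:7]`.

C6 is the ring carbon with the open valence, and its ring is the pyridone. One neighbour of C6 carries the aryl group, a phenyl ring with a pyrazole on it. The other neighbour carries the oxygen of the allyl ether. That oxygen is bonded to a methylene group, the methylene group is bonded to C8, the inner alkene carbon, and C7 is the terminal alkene carbon.

The step is a closure of a five-membered ring by an aryl radical onto an allyl group.

What has to change: C8-C6 forms, and C7-C8 falls to a single bond. Nothing drawn breaks apart. In the product, C8 is a ring member and a stereocentre, and C7 is a methylene end carrying the open valence. The new ring is fused to the pyridone ring.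

Questions to keep in front of me: how far apart are C8 and C6 at the transition state? How far has C7-C8 stretched there, held against its length on the two sides? How high is the barrier, and where does the step finish in energy?

The calculation gives C8-C6 measuring 2.30 Å at the transition state, next to C7-C8 measuring 1.35 Å in the transition state. The alkene bond has its reference values in C7-C8 measuring 1.32 Å at the reactant end of the path and C7-C8 measuring 1.49 Å at the product end of the path. The ring bond has its reference in C8-C6 measuring 1.52 Å in the path's last minimum.

Now the energies. A neural network potential named OrbMol v2 produced both geometries and energies. Convention for these notes: the scale is gas-phase free energy (low modes after Grimme, 298 K, 1 atm), from the minimum on the reactant side.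

This step has a 4.5 kcal/mol barrier. Its balance comes out as a -29.5 kcal/mol reaction energy, from one end of the path to the other. One starting conformer lies behind the barrier. The potential was fitted to ωB97M-V in def2-TZVPD.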